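`CC(C)c1ccc[n:3][c:5]1[N:7]=[N+:2]=[N-:6]`

An azide group sits on C5 of a pyridine ring, and an isopropyl group sits on the ring carbon next to C5, as the drawn step shows: `CC(C)c1ccc[n:3][c:5]1[N:7]=[N+:2]=[N-:6]>>CC(C)c1ccc[n:3]2[c:5]1[n:7][n:2][n:6]2`. As drawn, from left to right, this step is an azide-tetrazole ring closure. The reactant `CC(C)c1ccc[n:3][c:5]1[N:7]=[N+:2]=[N-:6]` is a neutral pyridine in which C5 lies between the ring nitrogen N3 and the carbon that carries the isopropyl group. The azide chain runs from N7, bonded to C5, through N2, which bears a formal positive charge, to the terminal N6, which bears a formal negative charge. N3 carries no substituent in the reactant. The new bond is N3-N6, which joins the ring nitrogen to the end of the chain. C5-N7 gains double-bond character. The product `CC(C)c1ccc[n:3]2[n:6][n:2][n:7][c:5]12` is a neutral isomer of the reactant with two fused rings. Its five-membered ring consists of N3, N6, N2, N7 and C5, four nitrogen atoms and one carbon, and it shares N3 and C5 with the six-membered ring. N3 now has three ring bonds, to C5, to N6 and to a ring carbon. The drawing of the product carries no formal charges. One level serves throughout, B3LYP-D3(BJ)/def2-SVP, and the energies are electronic; every structure stays as optimised in the gas phase; a solvent model changes the energy alone; every barrier is taken from the reactant at its lowest located minimum. In the gas phase this step's barrier is 19.4 kcal/mol; in a conductor-like polarizable continuum model of toluene it is 19.1 kcal/mol: the change of medium shifts the barrier by -0.3 kcal/mol. In the class as counted, 414 steps, the barrier shifts by a median of -0.6 kcal/mol, in eight of ten steps by -0.9 kcal/mol to -0.2 kcal/mol; this step belongs to those counted and lies within that span. For a further step that belongs to this class, to get the barrier in the conductor-like model of toluene, take 0.6 kcal/mol off the one in the gas phase; the margin that goes with the estimate is 0.4 kcal/mol, the span's greatest distance from the median; the margin is on the shift alone, not on how true the continuum model is; the margin of this class is larger than half of its median shift (0.4 kcal/mol against 0.6 kcal/mol): in eight of ten counted steps the barrier shifts the same way, by -0.9 kcal/mol at one end and -0.2 kcal/mol at the other. Taking this step as the case, 19.4 kcal/mol less 0.6 kcal/mol is 18.8 kcal/mol; the barrier computed in the conductor-like model of toluene is 19.1 kcal/mol, and that leaves 0.3 kcal/mol, inside the margin; with nothing taken off the gap would be the same, 0.3 kcal/mol.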